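`c12[n:3][c:4](-[c:6]3[c:2](ccc[cH:7]3)[CH3:8])[c:1](c(c1c(nn2-c1ccccc1)C)-c1c(O)cccc1)[C:5]#N`

I start with the neighbours of the bond C6-C4 in `c12[n:3][c:4](-[c:6]3[c:2](ccc[cH:7]3)[CH3:8])[c:1](c(c1c(nn2-c1ccccc1)C)-c1c(O)cccc1)[C:5]#N`. Next to the axis, C1 bears a cyano group, N3 is bare, C2 bears a methyl group and C7 bears a hydrogen. C4 belongs to a pyridine ring, between N3 and C1. C6 belongs to a benzene ring, and that ring is my moving part. C5 is the carbon of the cyano group. The methyl group on C2 holds H8. A hydroxyphenyl ring sits on the carbon beside C1. A pyrazole ring is fused to the pyridine ring. It carries a methyl group on carbon and a phenyl group on nitrogen. What happens at my bond? No bond forms or breaks: this is the passage of two joined aromatic rings through one plane. Which atoms meet in the form I follow? Going through the plane brings C2 past N3 and C7 past C1. A second flat form, C2 beside C1, was left out. I note where my data come from. The neural network potential OrbMol v2 produced coordinates and energies.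

The forecaster took this passage as the easier of the pair, because the methyl on C2 meets bare N3, where only a lone pair waits and the methyl hydrogens can turn aside. The far side looked dearer than in a simple biaryl, with H7 pressed against nitrile carbon C5, though the slim linear nitrile bends away readily. The forecaster expected C6-C4 to stretch and the angles at C4 to splay, relieving both contacts. Conjugation gained on flattening, helped by the electron-poor pyridine, was counted as a little energy returned. The hydroxyphenyl and pyrazole parts were set aside, apart from the hydroxyphenyl ring buttressing the nitrile and limiting its lean. The barrier estimate added a term for methyl against nitrogen to a further term for hydrogen against nitrile. The starting twist was put beyond that of a plain tolylpyridine, on account of the nitrile.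

Now the calculation. I begin with the turn about my bond. The twist about C6-C4 reads 1° at the top, against about 55° at the outset and about 60° at the finish. The torsion angle C2-C6-C4-C1 is 178° at the top. How did the forecast do at the start? For the twist at the start the forecast was 58°, about 3° too wide. What do the passing atoms do? Where C2 passes N3, H8···N3 closes to 2.44 Å at the top. Where C7 passes C1, H7···C5 closes to 2.08 Å at the top. Next I check the bond itself and the angle beside it. C6-C4 moves from 1.49 Å through 1.50 Å at the top to 1.49 Å. The angle C2-C6-C4 runs from 121° at the outset to 123° at the top and to 120° at the finish. I pause on the method. The potential imitates ωB97M-V in def2-TZVPD. Now the energies. Gas-phase electronic energy is meant, measured from the starting minimum, unless said otherwise. I write down a 9.5 kcal/mol barrier in electronic energy and 10.8 kcal/mol as the free energy of activation at 298 K (Grimme's treatment of low modes). The path was traced from a single starting conformer. How did the forecaster's sum do? The guess for the barrier in electronic energy, 7.0 kcal/mol, proved 2.5 kcal/mol too low. Last I set the finish against the outset. The end minus the start comes to 0.3 kcal/mol in electronic energy, and the two count as level. In free energy at 298 K the end lies at -0.1 kcal/mol against the start.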